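Notes to self on this one step. Reading the drawing: `Cl[C:2]#[N+:6][N-:5]c1ccccc1.c1coc(C[C:7]#[CH:8])n1>>Cl[c:2]1[n:6][n:5](-c2ccccc2)[c:7](Cc2ncco2)[cH:8]1`. On the left sits `Cl[C:2]#[N+:6][N-:5]c1ccccc1`, a chain of three reacting atoms. C2 carries a chlorine and is triple-bonded to N6; N6 carries the formal positive charge and has only C2 and N5 as neighbours; N5 carries the formal negative charge and a phenyl ring. The partner is `[CH:8]#[C:7]Cc1ncco1`, a terminal alkyne. C8 is the end carbon and carries the hydrogen. C7 is its triple-bonded neighbour and carries a methylene group, and that methylene leads on to an oxazole ring, attached at the ring carbon between oxygen and nitrogen. The right side is `Cl[c:2]1[cH:8][c:7](Cc2ncco2)[n:5](-c2ccccc2)[n:6]1`, which has a five-membered ring. Walking round that ring gives C2, N6, N5, C7, C8 and back to C2. The chlorine stays on C2, the phenyl ring on N5, the methylene group on C7 and the hydrogen on C8.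

Two bonds form, C2-C8 and N5-C7. So C2 ends up joined to the alkyne carbon with the hydrogen, and N5 to the alkyne carbon with the methylene group.

The step drawn here, read from left to right, is a 1,3-dipolar cycloaddition of a nitrile imine to an alkyne.

Two things are open about those two bonds: where the transition state lies along the path, and how the pair changes in time. Conventions for all that comes: barriers are counted from the complex of the two partners; unless something else is named they are given in electronic energy, in the gas phase, at B3LYP-D3(BJ)/def2-SVP. Also, charges are IAO charges and bond orders are Wiberg bond orders in the IAO basis.

Where does the transition state lie? The transition state lies at 16% of the stretch of the path in which the bonds change. For C2-C8 and N5-C7, at 16% of the stretch of the path in which the bonds change the electronic energy at B3LYP-D3(BJ)/def2-SVP in the gas phase is 5.9 kcal/mol above the complex of the two partners, with C2-C8 at 2.33 Å (bond order 0.20), N5-C7 at 2.61 Å (0.12).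

How high is the barrier? The climb comes out as a barrier of 5.9 kcal/mol in electronic energy above the complex of the two partners at B3LYP-D3(BJ)/def2-SVP in the gas phase. Beside that stands a barrier of 9.0 kcal/mol in electronic energy above the complex of the two partners at ωB97M-V/def2-TZVP//B3LYP-D3(BJ)/def2-SVP in the gas phase.

How far have the forming bonds come at the transition state? Early or late is judged here by the bond orders: on average the two forming bonds have come 13% of their way at the transition state (early under 40%, late over 60%), which makes it early; the place on the way, in per cent of the stretch, is a second measure.

Do C2-C8 and N5-C7 change together, or one after the other? Along the path N5-C7 lags behind C2-C8. In numbers, C2-C8 reaches half of its change at 41% of the stretch of the path in which the bonds change, and N5-C7 reaches half of its change at 59% of that stretch. The path has a single stage.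

Now back to C2-C8 and N5-C7 once more: at 49% of the stretch of the path in which the bonds change the electronic energy at B3LYP-D3(BJ)/def2-SVP in the gas phase is 13.6 kcal/mol below the complex of the two partners, with C2-C8 at 1.78 Å (bond order 0.80), N5-C7 at 2.26 Å (0.48). The path goes on beyond the point at 49% of that stretch: the energy there is still 93.4 kcal/mol above the minimum at the product end of the path. The step has a reaction energy of -107.0 kcal/mol in electronic energy between the minima at the two ends of the path at B3LYP-D3(BJ)/def2-SVP in the gas phase.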